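The ring in which the bonds change holds five reacting atoms at the saddle point, and the drawn reaction shows which: `Fc1ccc([C:4]#[N+:2][O-:6])cc1.CS[C:3]#[CH:8]>>CS[c:3]1[c:4](-c2ccc(F)cc2)[n:2][o:6][cH:8]1`. The step drawn here, read from left to right, is a 1,3-dipolar cycloaddition of a nitrile oxide to an alkyne.

In `[O-:6][N+:2]#[C:4]c1ccc(F)cc1`, C4 carries the fluorophenyl group and is joined to N2, and N2 carries O6. In `[CH:8]#[C:3]SC`, C3 carries the methylthio group and C8 bears the terminal hydrogen. Two bonds form, C4-C3 and O6-C8. Each end of the three-atom chain C4, N2, O6 thus meets one end of the C3-C8 unit. The saddle point and the minima on both sides were optimised at B3LYP-D3(BJ)/def2-SVP in the gas phase, and every other level named below is a single point on those structures.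

How high does this saddle point stand above the reactants at the level of the geometry? What does each single point give for it? And what reaction energy belongs to each of these levels? Energies are given in electronic energy at B3LYP-D3(BJ)/def2-SVP in the gas phase and a barrier is counted from the separated molecules, unless something else is named.

For the climb from the reactants to this saddle point, the calculation finds a barrier of 9.5 kcal/mol at B3LYP-D3(BJ)/def2-SVP in the gas phase, in electronic energy, above the separated molecules. Single points on the same structures supply the other values, and the series opens with a barrier of 15.2 kcal/mol at B3LYP/6-31G(d)//B3LYP-D3(BJ)/def2-SVP in the gas phase, in electronic energy, above the separated molecules. It continues with a barrier of 12.0 kcal/mol at B3LYP-D3(BJ)/def2-TZVP//B3LYP-D3(BJ)/def2-SVP in the gas phase, in electronic energy, above the separated molecules. Third in the series stands a barrier of 9.7 kcal/mol at PBE0-D3(BJ)/def2-SVP//B3LYP-D3(BJ)/def2-SVP in the gas phase, in electronic energy, above the separated molecules. Fourth comes a barrier of 11.8 kcal/mol at PBE0-D3(BJ)/def2-TZVP//B3LYP-D3(BJ)/def2-SVP in the gas phase, in electronic energy, above the separated molecules. The series closes with a barrier of 13.3 kcal/mol at ωB97M-V/def2-TZVP//B3LYP-D3(BJ)/def2-SVP in the gas phase, in electronic energy, above the separated molecules.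

Now the other end of the step. In the product ring, C3 carries the methylthio group, C4 carries the fluorophenyl group, and O6 is bonded to C8. For the passage from the reactants to `CSc1conc1-c1ccc(F)cc1`, the level of the geometry has a -80.4 kcal/mol reaction energy at B3LYP-D3(BJ)/def2-SVP in the gas phase, in electronic energy, between the separate, relaxed molecules of the two sides. The single points open here with a -76.2 kcal/mol reaction energy at B3LYP/6-31G(d)//B3LYP-D3(BJ)/def2-SVP in the gas phase, in electronic energy, between the separate, relaxed molecules of the two sides. Next stands a -73.6 kcal/mol reaction energy at B3LYP-D3(BJ)/def2-TZVP//B3LYP-D3(BJ)/def2-SVP in the gas phase, in electronic energy, between the separate, relaxed molecules of the two sides. Then comes a -88.1 kcal/mol reaction energy at PBE0-D3(BJ)/def2-SVP//B3LYP-D3(BJ)/def2-SVP in the gas phase, in electronic energy, between the separate, relaxed molecules of the two sides. The fourth single point yields a -83.0 kcal/mol reaction energy at PBE0-D3(BJ)/def2-TZVP//B3LYP-D3(BJ)/def2-SVP in the gas phase, in electronic energy, between the separate, relaxed molecules of the two sides. The series ends on a -83.3 kcal/mol reaction energy at ωB97M-V/def2-TZVP//B3LYP-D3(BJ)/def2-SVP in the gas phase, in electronic energy, between the separate, relaxed molecules of the two sides.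

How far does each barrier stand from the one at the level of the geometry? Taking the single points in the order used above, with B3LYP-D3(BJ)/def2-SVP as the reference, B3LYP/6-31G(d)//B3LYP-D3(BJ)/def2-SVP gives a barrier, counted from the separated molecules, that is 5.7 kcal/mol higher, in electronic energy in the gas phase. For the second single point, with B3LYP-D3(BJ)/def2-SVP as the reference, B3LYP-D3(BJ)/def2-TZVP//B3LYP-D3(BJ)/def2-SVP gives a barrier, counted from the separated molecules, that is 2.5 kcal/mol higher, in electronic energy in the gas phase. For the third, with B3LYP-D3(BJ)/def2-SVP as the reference, PBE0-D3(BJ)/def2-SVP//B3LYP-D3(BJ)/def2-SVP moves the barrier, counted from the separated molecules, by no more than 0.2 kcal/mol, in electronic energy in the gas phase: the two values count as about the same. For the fourth, with B3LYP-D3(BJ)/def2-SVP as the reference, PBE0-D3(BJ)/def2-TZVP//B3LYP-D3(BJ)/def2-SVP gives a barrier, counted from the separated molecules, that is 2.3 kcal/mol higher, in electronic energy in the gas phase. For the fifth, with B3LYP-D3(BJ)/def2-SVP as the reference, ωB97M-V/def2-TZVP//B3LYP-D3(BJ)/def2-SVP gives a barrier, counted from the separated molecules, that is 3.8 kcal/mol higher, in electronic energy in the gas phase.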